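`C=[C:9]1C[C:7]1(C#N)[OH:5].[NH:4]=[CH2:8]`

Student: How high is the barrier of this step, and how much does the number depend on the level at which it is evaluated?

Tutor: Begin with the ring of atoms in which the bonds change. At the saddle point the reacting atoms H5, N4, C8, C9, C7 and O5 form a ring of six. Read it off the reaction `C=[C:9]1C[C:7]1(C#N)[OH:5].[NH:4]=[CH2:8]>>C=[C:9](C[C:7](C#N)=[O:5])[CH2:8][NH2:4]`. In `C=[C:9]1C[C:7]1([OH:5])C#N` the carbon C7 carries a hydroxyl group and a cyano group, and it is bonded to C9, the ring carbon that bears the exocyclic methylene group. The partner `[CH2:8]=[NH:4]` brings a carbon-nitrogen double bond, C8-N4. Going round the ring, C8-C9 forms and N4-H5 forms, while C7-C9 breaks and O5-H5 breaks. C7-O5 rises to a double bond, and C8-N4 drops to a single bond. The small carbocycle is thus opened, and the result is the open-chain `C=[C:9]([CH2:8][NH2:4])C[C:7](=[O:5])C#N`, with a carbonyl group at C7 and an amino group at N4.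

Now the energy. A convention is needed beforehand: the level is B3LYP-D3(BJ)/def2-SVP in the gas phase and the energies are given in electronic energy, unless something else is named; a barrier is counted from the separated molecules. How high is the climb at the level that also produced the geometries? The calculation gives a barrier of 17.3 kcal/mol in electronic energy above the separated molecules at B3LYP-D3(BJ)/def2-SVP in the gas phase.

What do the other two levels say, each as a single point on those same optimised structures? Take them one by one. For the first of them the result is a barrier of 27.9 kcal/mol in electronic energy above the separated molecules at M06-2X/def2-TZVP//B3LYP-D3(BJ)/def2-SVP in the gas phase. As for the difference, set against B3LYP-D3(BJ)/def2-SVP, M06-2X/def2-TZVP//B3LYP-D3(BJ)/def2-SVP raises the barrier, counted from the separated molecules, by 10.5 kcal/mol, both in electronic energy in the gas phase. The remaining level yields a barrier of 28.2 kcal/mol in electronic energy above the separated molecules at ωB97M-V/def2-TZVP//B3LYP-D3(BJ)/def2-SVP in the gas phase. Here, set against B3LYP-D3(BJ)/def2-SVP, ωB97M-V/def2-TZVP//B3LYP-D3(BJ)/def2-SVP raises the barrier, counted from the separated molecules, by 10.9 kcal/mol, both in electronic energy in the gas phase.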